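The diazo compound `CC[CH:5]=[N+:9]=[N-:2]` offers a chain of three atoms: C5, N9 and N2. C5 carries an ethyl group and one hydrogen, N9 bears the formal positive charge and has no substituent, and N2, at the end of the chain, bears the formal negative charge. The alkyne `CN(C)C(=O)[C:7]#[CH:8]` offers two carbons joined by a triple bond. C7 carries the carbonyl carbon of a dimethylamide group, and C8 carries one hydrogen. The amide nitrogen holds two methyl groups and stands outside the bonds that change. The step as drawn is `CC[CH:5]=[N+:9]=[N-:2].CN(C)C(=O)[C:7]#[CH:8]>>CC[C@@H:5]1[N:9]=[N:2][C:7](C(=O)N(C)C)=[CH:8]1`. The step drawn here, read from left to right, is a 1,3-dipolar cycloaddition of a diazo compound to an alkyne. Two bonds form, C5-C8 and N2-C7: C5 binds the carbon bearing hydrogen, and N2 binds the carbon bearing the amide group. The drawn product `CC[C@H:5]1[CH:8]=[C:7](C(=O)N(C)C)[N:2]=[N:9]1` has a ring of five atoms, C5, N9, N2, C7 and C8, and carries no formal charges. In it, C5-N9 drops to a single bond, and C8-C7, a triple bond in the alkyne, is a double bond. The ethyl group stands on C5 and the dimethylamide group on C7; in the ring, these two carbons are separated by C8 on one side and by N9 and N2 on the other.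

The setting, unless another is named: electronic energy, B3LYP-D3(BJ)/def2-SVP, the gas phase, with a barrier measured from the complex of the two partners. Bond orders are Wiberg bond orders in the IAO basis and charges are IAO charges. The pairs to watch are C5 with C8 and N2 with C7. 1% into the stretch of the path in which the bonds change, the electronic energy at B3LYP-D3(BJ)/def2-SVP in the gas phase stands at 5.9 kcal/mol above the complex of the two partners; C5-C8 is 2.55 Å long (bond order 0.08), N2-C7 is 2.75 Å long (0.04).

Where does the transition state lie on this path? The transition state is reached at 28% of the stretch of the path in which the bonds change. Judged by how far the bond changes have come at the transition state, 24% on average (under 40% early, over 60% late), the transition state is early; the per cent of the stretch says where it lies on the way, which is another measure. How high does the transition state stand? The calculation places it at an 11.2 kcal/mol barrier at B3LYP-D3(BJ)/def2-SVP in the gas phase, in electronic energy, above the complex of the two partners, with a 13.4 kcal/mol barrier at ωB97M-V/def2-TZVP//B3LYP-D3(BJ)/def2-SVP in the gas phase, in electronic energy, above the complex of the two partners beside it.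

Do C5-C8 and N2-C7 change together or one after the other? Along the path N2-C7 lags behind C5-C8. C5-C8 is half changed at 39% of the stretch of the path in which the bonds change, and N2-C7 is half changed at 61% of that stretch. The path runs in one stage.

The next point to inspect concerns the same pairs, C5 with C8 and N2 with C7. 97% into the stretch of the path in which the bonds change, the electronic energy at B3LYP-D3(BJ)/def2-SVP in the gas phase stands at 41.9 kcal/mol below the complex of the two partners; C5-C8 is 1.53 Å long (bond order 1.00), N2-C7 is 1.56 Å long (0.97). The point at 97% of that stretch is not the path's end: its energy stands 11.0 kcal/mol above the minimum at the product end of the path. The step has a reaction energy of -52.9 kcal/mol at B3LYP-D3(BJ)/def2-SVP in the gas phase, in electronic energy, between the minima at the two ends of the path.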